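At the reactant end of the path stand a nitrone and an alkene, and the reaction as drawn runs `c1ccc([N+:7](=[CH2:5])[O-:6])cc1.C/[CH:1]=[CH:4]/C=O>>C[C@H:1]1[O:6][N:7](c2ccccc2)[CH2:5][C@@H:4]1C=O`. As drawn, from left to right, this step is a 1,3-dipolar cycloaddition of a nitrone to an alkene. In the nitrone, N7 carries a phenyl ring, a double bond to the methylene carbon C5 and a single bond to O6; the drawing gives N7 a formal positive charge and O6 a formal negative one. In the alkene, C1 and C4 share the double bond: C1 bears a methyl group, C4 a formyl group, and the two groups lie trans across that bond as drawn.

Reading across to the product `C[C@H:1]1[O:6][N:7](c2ccccc2)[CH2:5][C@@H:4]1C=O`, two bonds form. C5-C4 joins the methylene carbon of the nitrone to the carbon that bears the formyl group, and O6-C1 joins the nitrone oxygen to the carbon that bears the methyl group. C5-N7 drops to a single bond, and C4-C1 drops to a single bond. The atoms C1, O6, N7, C5 and C4 make up a ring of five atoms, with the phenyl ring on N7, the formyl group on C4 and the methyl group on C1. Both C1 and C4 are stereocentres in the product as drawn. The path followed here is exo, with the formyl group as the reference group, and s-trans.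

The setting, unless another is named: electronic energy, B3LYP-D3(BJ)/def2-SVP, the gas phase, with a barrier measured from the complex of the two partners. By bond order is meant the Wiberg bond order in the IAO basis.

The atom pairs to watch are C5 with C4 and O6 with C1. 1% into the stretch of the path in which the bonds change, the electronic energy at B3LYP-D3(BJ)/def2-SVP in the gas phase stands at 5.6 kcal/mol above the complex of the two partners; C5-C4 is 2.86 Å long (bond order 0.04), O6-C1 is 2.56 Å long (0.07).

Where on the path does the transition state lie? The transition state is reached at 51% of the stretch of the path in which the bonds change. How high does it stand? In the calculation the climb to it comes to a barrier of 13.4 kcal/mol at B3LYP-D3(BJ)/def2-SVP in the gas phase, in electronic energy, above the complex of the two partners. Beside that figure stands a barrier of 16.1 kcal/mol at ωB97M-V/def2-TZVP//B3LYP-D3(BJ)/def2-SVP in the gas phase, in electronic energy, above the complex of the two partners.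

How far have the forming bonds come at the transition state? Early or late is judged here by the bond orders: on average the two forming bonds have come 37% of their way at the transition state (early under 40%, late over 60%), which makes it early; the place on the way, in per cent of the stretch, is a second measure. Do C5-C4 and O6-C1 change together or one after the other? Along the path O6-C1 and C5-C4 change together. The path has a single stage.

A second look goes to C5-C4 and O6-C1. 77% into the stretch of the path in which the bonds change, the electronic energy at B3LYP-D3(BJ)/def2-SVP in the gas phase stands at 4.2 kcal/mol above the complex of the two partners; C5-C4 is 1.91 Å long (bond order 0.70), O6-C1 is 1.78 Å long (0.68). At 77% of that stretch the path is not yet at its end: the energy there lies 24.2 kcal/mol above the minimum at the product end of the path. The calculation gives a reaction energy of -20.0 kcal/mol at B3LYP-D3(BJ)/def2-SVP in the gas phase, in electronic energy, between the minima at the two ends of the path.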